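`C[C@H:9]1[CH:8]=[CH:7][CH2:3][N:1]=[N:6]1`

What happens to the loss of dinitrogen from this six-membered ring when the methyl group on C9 is replaced by a trifluoroacetyl group?

Let us begin with the drawings: `C[C@H:9]1[CH:8]=[CH:7][CH2:3][N:1]=[N:6]1` for the methyl member and `O=C([C@H:9]1[CH:8]=[CH:7][CH2:3][N:1]=[N:6]1)C(F)(F)F` for the trifluoroacetyl member. Each ring holds a nitrogen-nitrogen double bond between N1 and N6. N6 is bonded to C9, N1 is bonded to the methylene carbon C3, and a carbon-carbon double bond joins C8 and C7. The varied group sits on C9, a saturated ring carbon, and that atom itself loses a bond. C9-N6 breaks, and C3-N1 breaks in the same step. N1 and N6 leave as dinitrogen. N1-N6 rises to a triple bond, C9-C8 rises to a double bond, C7-C3 rises to a double bond, and C8-C7 drops to a single bond.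

Here is what a forecaster reasoned from the structures alone. The forecaster pictured a p-orbital developing on C9 at the transition state. A group able to accept electron density from that orbital should stabilize the transition state more than the reactant. The trifluoroacetyl group was expected to do this through its carbonyl, while the methyl group could offer only weak help. The forecaster also argued that the conjugated product would add driving force. It reasoned too that the acyl group would weaken the neighbouring carbon-nitrogen bond in the reactant. Some of that gain might be offset, and the forecaster concluded that the trifluoroacetyl barrier would lie below the methyl one by a stated margin.

Barriers are counted from the reactant at its lowest located minimum; unless something else is named they are given in electronic energy, in the gas phase, at ωB97M-V/def2-TZVP//B3LYP-D3(BJ)/def2-SVP. The blind forecast that the trifluoroacetyl member would have the lower barrier holds: the barrier in electronic energy above the reactant at its lowest located minimum at ωB97M-V/def2-TZVP//B3LYP-D3(BJ)/def2-SVP in the gas phase for the trifluoroacetyl member, 10.4 kcal/mol, is lower than that for the methyl member, 15.7 kcal/mol. As for the size of the gap, the blind forecast of 2.5 kcal/mol for the gap by which the trifluoroacetyl member would lie below the other, both barriers taken in electronic energy above the reactant at its lowest located minimum at ωB97M-V/def2-TZVP//B3LYP-D3(BJ)/def2-SVP in the gas phase, came out 2.8 kcal/mol too small. In the calculation, the barrier in electronic energy above the reactant at its lowest located minimum at ωB97M-V/def2-TZVP//B3LYP-D3(BJ)/def2-SVP in the gas phase of the trifluoroacetyl member lies 5.3 kcal/mol below that of the methyl member.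

Now look at each member's transition state, one bond at a time. The charges are IAO charges and the bond orders are of Wiberg's kind, in the IAO basis, at B3LYP-D3(BJ)/def2-SVP. The change stands on C9, and the bond to ask about next is C9-N6. C9-N6 at the transition state of the trifluoroacetyl member, 2.01 Å, is longer than that bond at the transition state of the methyl member, 1.84 Å. The second breaking bond lies at the methylene end. There, C3-N1 at the transition state of the methyl member, 1.87 Å, is longer than that bond at the transition state of the trifluoroacetyl member, 1.58 Å.

Now take each member by itself. C3-N1 and C9-N6 are about equally far along at the transition state of the methyl member, and the transition state of the methyl member is central. At the transition state of the trifluoroacetyl member, C9-N6 is further along than C3-N1, and the transition state of the trifluoroacetyl member is early.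

Where does each step end? The reaction energy in electronic energy between the separate, relaxed molecules of the two sides at ωB97M-V/def2-TZVP//B3LYP-D3(BJ)/def2-SVP in the gas phase for the methyl member, -37.3 kcal/mol, is higher than that for the trifluoroacetyl member, -41.5 kcal/mol.

Then come the charges, starting with the two carbon ends of the breaking bonds. For the carbon bearing the group, the charge on C9 at the transition state of the methyl member, -0.06 e, is more positive than that at the transition state of the trifluoroacetyl member, -0.18 e, and at the methylene end, the charge on C3 at the transition state of the methyl member, -0.22 e, is more negative than that at the transition state of the trifluoroacetyl member, -0.18 e. Then there are the two nitrogens, which leave as one molecule. At the atom once bonded to the group's carbon, the charge on N6 at the transition state of the methyl member, -0.07 e, is more negative than that at the transition state of the trifluoroacetyl member, -0.03 e. At its partner, the charge on N1 at the transition state of the methyl member, -0.07 e, is more negative than that at the transition state of the trifluoroacetyl member, 0.01 e.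

Does the charge on N1 at the transition state go along with the barrier here?

In this pair the lower barrier in electronic energy above the reactant at its lowest located minimum at ωB97M-V/def2-TZVP//B3LYP-D3(BJ)/def2-SVP in the gas phase goes with the more positive charge on N1 at the transition state.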